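Notes to self on the carbamoyl shift in `N[C:3](=O)[CH:6](N)[CH:2]=[C:7]=[NH:9]`. What the forecaster could see: the two drawn structures, the list of bonds that change, the method and the medium. What it could not see: any number from the calculation, so no geometry of the saddle point and no energy.

Reading the structures myself. In the reactant, C3 is the amide carbon and it is bonded to C6, a saturated carbon that also carries an amino group. C6 is bonded to C2, and C2 is doubly bonded to C7, which in turn is doubly bonded to N9. In the product `[H]/[N:9]=[C:7]([C:3](N)=O)/[CH:2]=[CH:6]\N`, C3 sits on C7. So C3-C6 breaks and C3-C7 forms. C2-C6 rises to a double bond and C7-C2 drops to a single bond. The reacting atoms C3, C6, C2 and C7 make a ring of four atoms at the saddle point.

Now the forecast. The forecaster reasoned that the amino group on C6 could feed its lone pair toward C6 as C3-C6 loosens. It reasoned that C3 could carry the electron pair of the breaking bond for a moment, and that C7 should be the site ready to accept C3. The forecaster concluded that charge separation would stay small, so that the barrier should come in below that of an unassisted shift of an acyl group. It thought that the four-membered arrangement would nevertheless cost something. On geometry, the forecaster expected both partial bonds to be stretched, with the forming bond expected to be the slightly longer of the two. The forecaster judged that the product should lie below the reactant, and it reasoned that the two bonds would be extended to a like degree, so it guessed a central transition state.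

Then the calculation, geometry to begin with. The saddle point has C3-C6 at 2.32 Å and C3-C7 at 2.06 Å at the transition state. For the electronic side I need a convention: the bond orders are of Wiberg's kind, in the IAO basis and the charges are IAO charges, at B3LYP-D3(BJ)/def2-SVP on the data set's geometries. The calculation gives C3-C6 with a bond order of 0.24 at the transition state and C3-C7 with a bond order of 0.39. On the share of change of each: C3-C6 has made 73% of its change in bond order, and C3-C7 has made 42% of its change in bond order. On average the two forming and breaking bonds stand at 58% of their change in bond order. The rest of the skeleton has C7-C2 with a bond order of 1.60, C7-N9 with a bond order of 1.81 and C2-C6 with a bond order of 1.10. On the question of charge separation, the calculation gives C3 with a charge of 0.26 e, C7 with a charge of 0.17 e and C6 with a charge of 0.07 e.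

Energies next, and the convention for them: the level is B3LYP-D3/TZVP in the gas phase and the energies are given in electronic energy, unless something else is named; a barrier is counted from the reactant as the data set optimised it on its own. Bond orders and charges are ours, at B3LYP-D3(BJ)/def2-SVP on the geometries of the RGD1 data set; the energies are that set's own, at B3LYP-D3/TZVP; the set assigned the saddle point to this reaction with a trained classifier, and it reports no path followed from it at a DFT level. The data set lists this step in the opposite direction: the side told here as the reactant is the one that it lists as the product, and the barrier told here is counted from the data set's own energies of the saddle point and of that side. The calculation gives a barrier in electronic energy at B3LYP-D3/TZVP in the gas phase (above the reactant as the data set optimised it on its own) that comes to 61.9 kcal/mol. Between the two sides it gives a reaction energy of -21.0 kcal/mol in electronic energy at B3LYP-D3/TZVP in the gas phase (between the molecules of the two sides, each as the data set optimised it on its own). For the way back it gives a reverse barrier in electronic energy at B3LYP-D3/TZVP in the gas phase (above the product as the data set optimised it on its own) that comes to 82.9 kcal/mol.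

Verdicts, item by item. On the breaking bond: the blind forecast of 2.00 Å for C3-C6 at the transition state came out 0.32 Å too short. On the forming bond: the forecast of 2.15 Å for C3-C7 came out 0.09 Å too long, which counts as a hit. On the position of the transition state: the blind forecast that the transition state would be central holds: the transition state is central. On the barrier: the blind forecast of 32.0 kcal/mol for the barrier in electronic energy at B3LYP-D3/TZVP in the gas phase (above the reactant as the data set optimised it on its own) came out 29.9 kcal/mol too low.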